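`O=c1o[cH:7][c:6](Cl)[cH:3][cH:9]1.[CH:2]#[CH:5]>>O=C1O[C@H:7]2[C:6](Cl)=[CH:3][C@@H:9]1[CH:2]=[CH:5]2`

`O=c1o[cH:7][c:6](Cl)[cH:3][cH:9]1.CS[C:2]#[CH:5]>>CS[C:2]1=[CH:5][C@@H:7]2OC(=O)[C@H:9]1[CH:3]=[C:6]2Cl`

The two reactions drawn here belong to one class: read from left to right, each is a Diels-Alder reaction of a 2-pyrone with an alkyne.

A single swap between the two, and it's on the alkyne: C2 carries a hydrogen in the hydrogen member and a methylthio group, bound through sulfur, in the methylthio member. C5 keeps its hydrogen in both. The pyrone is identical in both members: a ring holding a ring oxygen, with the carbonyl carbon next to it. Going round from the carbonyl carbon: C9, C3, C6, C7, then back to the ring oxygen. Chlorine sits on C6; C3, C7 and C9 each have a hydrogen.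

Bond changes, same for both members: the bonds C9-C2 and C7-C5 form, and none breaks as drawn. In the old ring, C3-C6 rises to a double bond. C9-C3 drops to a single bond, and so does C6-C7. C2-C5 goes from triple to double.

Worth keeping straight: the changed group stands directly on a reacting atom. C2 is the carbon that forms the bond to C9.

Each product is a bridged bicycle with C7 and C9 as bridgeheads, joined by these bridges: ring oxygen with carbonyl carbon, C6 with C3, C5 with C2. In the methylthio member's product, the methylthio group ends up on alkene carbon C2, next to bridgehead C9.

No structure is optimised anew for either level: the geometries are those of B3LYP-D3(BJ)/def2-SVP; which barrier is the lower is said only for gaps over 1.0 kcal/mol; a barrier means, for both members, the height above the separated molecules; all barriers here are electronic energies in the gas phase.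

For the hydrogen member the barrier at B3LYP-D3(BJ)/def2-SVP is 17.5 kcal/mol, for the methylthio member it is 13.2 kcal/mol; the methylthio member's is the lower by 4.3 kcal/mol.

The hydrogen member's barrier stands at 21.2 kcal/mol and the methylthio member's at 21.5 kcal/mol at ωB97M-V/def2-TZVP: the two lie 0.3 kcal/mol apart, too close to call.

The hydrogen member's barrier moves by +3.7 kcal/mol from B3LYP-D3(BJ)/def2-SVP to ωB97M-V/def2-TZVP, the methylthio member's by +8.3 kcal/mol: the gap (the methylthio member's barrier less the hydrogen member's) goes from -4.3 kcal/mol to +0.3 kcal/mol and so moves by 4.6 kcal/mol.

For the 533 pairs counted in this class, which 315 reactions make up, the median size of a barrier's move is 4.6 kcal/mol, that of a gap's move 0.6 kcal/mol; 1.4 kcal/mol or less is the move of eight gaps in ten; among the 344 pairs with a called gap at B3LYP-D3(BJ)/def2-SVP the order is the same at ωB97M-V/def2-TZVP for 251, the other way round for 14 and too close to call for 79; this pair is one of those counted.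

Turning to a further pair of the class, the gap at ωB97M-V/def2-TZVP is usually found within 1.4 kcal/mol of the gap at B3LYP-D3(BJ)/def2-SVP; a single barrier is another matter: its median move, 4.6 kcal/mol, is at least twice the gap's, 0.6 kcal/mol; the 1.4 kcal/mol comes from the spread of the gaps' moves and says nothing of the error of either level.

This pair's own move of the gap, 4.6 kcal/mol, lies beyond the 1.4 kcal/mol that covers eight cases of ten; the pair's order, called at B3LYP-D3(BJ)/def2-SVP, comes too close to call at ωB97M-V/def2-TZVP.

How often such an estimate holds was counted on some computed cases of the class; for further cases it may hold less often.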